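Start with the two molecules as drawn. The first partner is `CC=O`, written with labels as `C[CH:1]=O`. Its reacting carbon C1 is the carbonyl carbon, and it carries a methyl group, the doubly bonded oxygen and the hydrogen H1. The second partner is `NC(O)O`, with labels `N[CH:8](O)O`. Its reacting carbon C8 carries an amino group, two hydroxyl groups and the hydrogen H8. The products are `C[C:1](=O)[C:8](N)(O)O` and `[H][H]`. Four bonds are involved. C8-H8 breaks and C1-H1 breaks. C8-C1 forms and H8-H1 forms. The four reacting atoms make a ring of four atoms at the transition state.

What would one make of this from the drawings alone? The forecaster reasoned that a four-centre loss of dihydrogen should cost a great deal of energy when neither partner is polarised. It thought that the amino and hydroxyl groups on C8 would make H8 hydridic, and that their lone pairs would support positive character growing on C8. The forecaster argued that the carbonyl group could take up electron density as the carbon-carbon link develops. It expected this pairing to ease the climb compared with a plain hydrocarbon case, yet it expected the cost to stay above that of an ordinary polar addition. For the sequence, the forecaster pictured H8 as the most mobile atom. It expected C8-H8 to stretch at the outset, with C8-C1 expected to close only on the way down to the product. The forecaster concluded that the transition state would be central and that the path would run in two stages, a hydrogen transfer and then a carbon-carbon closure.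

Now to the computed path, with two conventions set down at the start. Throughout, energies are given in electronic energy at B3LYP-D3(BJ)/def2-SVP in the gas phase, unless something else is named, and a barrier is counted from the complex of the two partners. Also, the charges are IAO charges and the bond orders are of Wiberg's kind, in the IAO basis.

The place to look at the four-membered ring is a little short of the top, where both hydrogens sit between their old and new partners. There, 52% into the stretch of the path in which the bonds change, the electronic energy at B3LYP-D3(BJ)/def2-SVP in the gas phase stands at 73.0 kcal/mol above the complex of the two partners; H8-H1 is 1.20 Å long (bond order 0.09), C8-C1 is 2.08 Å long (0.26), C8-H8 is 1.46 Å long (0.26), C1-H1 is 1.25 Å long (0.65).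

How high is the top itself? The calculation finds a 79.8 kcal/mol barrier in electronic energy above the complex of the two partners at B3LYP-D3(BJ)/def2-SVP in the gas phase. A single-point check on the same geometry gives an 84.5 kcal/mol barrier in electronic energy above the complex of the two partners at ωB97M-V/def2-TZVP//B3LYP-D3(BJ)/def2-SVP in the gas phase. On the height, the blind forecast of 62.0 kcal/mol for the barrier in electronic energy above the complex of the two partners at B3LYP-D3(BJ)/def2-SVP in the gas phase came out 17.8 kcal/mol too low.

Where on the path does that summit lie? In the calculation, the transition state comes at 60% of the stretch of the path in which the bonds change. The blind forecast that the transition state would be central holds: judged by how far the bond changes have come, the transition state is central.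

Beyond the summit the thing to watch is the pair of hydrogens and the distance between the two carbons. On the product side, 75% into the stretch of the path in which the bonds change, the electronic energy at B3LYP-D3(BJ)/def2-SVP in the gas phase stands at 62.0 kcal/mol above the complex of the two partners; H8-H1 is 0.79 Å long (bond order 0.71), C8-C1 is 1.96 Å long (0.62), C8-H8 is 2.01 Å long (0.01), C1-H1 is 1.72 Å long (0.13).

That leaves the question of how the four changes are spread over the path. As for its shape, the blind forecast that the path would run in two stages does not hold: along the path the bonds change in one stage. Now the sequence of the two bonds at C8: the forecast that C8-H8 would change before C8-C1 along the path has the numbers leaning in its favour: they put C8-H8 ahead, though not by enough on every measure for a firm call.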